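In the reactant `[H]/N=[CH:5]\[N:7]=[C:6](\C)[C:2](=C)C`, C6 bears a methyl group and is doubly bonded to N7, while C2 next to it bears a second methyl group and a methylene end. C5 carries one hydrogen and the imine nitrogen, and it is singly bonded to N7. C2 and C5 share no bond as drawn: they stand at the two ends of the chain C5, N7, C6, C2. The step as drawn is `[H]/N=[CH:5]\[N:7]=[C:6](\C)[C:2](=C)C>>C[C:6]#[N:7].[H]/N=[CH:5]\[C:2](=C)C`. The new bond C2-C5 forms, C6-C2 breaks and C5-N7 breaks, and C6-N7 rises to a triple bond. C6 and N7 leave with the methyl group on C6 as `CC#N`, and C5 stays on C2 in `[H]/N=C\C(=C)C`. The reacting atoms form a ring of four atoms at the transition state.

The forecaster reasoned that a saddle with such a ring would be poorly stabilised. It thought the orbital overlap for the shift would be awkward and that a high barrier would result. It expected C5-N7 to lengthen first. C6-C2 should break later, once the triple bond to N7 was largely formed and C2-C5 partly established. Staggered changes of this sort should give a path in two stages, a migration phase and then a cleavage phase. The forecaster judged that the transition state would lie centrally along the path.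

Now the path itself, from the reactant end. Unless something else is named, an energy here is an electronic energy at B3LYP-D3(BJ)/def2-SVP in the gas phase, and a barrier is counted from the minimum at the reactant end of the path. By bond order is meant the Wiberg bond order in the IAO basis. The three bonds to watch are C2-C5, C6-C2 and C5-N7. For these three bonds the calculation finds that at 50% of the stretch of the path in which the bonds change the electronic energy at B3LYP-D3(BJ)/def2-SVP in the gas phase is 90.1 kcal/mol above the minimum at the reactant end of the path, with C2-C5 at 1.89 Å (bond order 0.37), C6-C2 at 1.78 Å (0.67), C5-N7 at 1.73 Å (0.70).

Where on this stretch does the transition state lie? The transition state lies at 58% of the stretch of the path in which the bonds change. The blind forecast that the transition state would be central holds: the three forming and breaking bonds have made 56% of their change in bond order at the transition state, on average: by that measure (under 40% early, over 60% late) it is central; where it lies on the way, in per cent of the stretch, is another measure.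

How high does the saddle stand? The climb comes out as a barrier in electronic energy above the minimum at the reactant end of the path at ωB97M-V/def2-TZVP//B3LYP-D3(BJ)/def2-SVP in the gas phase that comes to 99.6 kcal/mol, beside a barrier in electronic energy above the minimum at the reactant end of the path at B3LYP-D3(BJ)/def2-SVP in the gas phase that comes to 99.1 kcal/mol. The blind forecast of 55.0 kcal/mol for the barrier in electronic energy above the minimum at the reactant end of the path at B3LYP-D3(BJ)/def2-SVP in the gas phase came out 44.1 kcal/mol too low.

Do the bonds change together or one after the other? Along the path C5-N7 and C2-C5 change together. As to the sequence, the blind forecast that C5-N7 would change before C6-C2 along the path stays open: the calculation does not settle it. The forecast that the path would run in two stages does not hold: the path runs in one stage.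

Then the same three bonds, C2-C5, C6-C2 and C5-N7, come up once more: at 74% of the stretch of the path in which the bonds change the electronic energy at B3LYP-D3(BJ)/def2-SVP in the gas phase is 74.0 kcal/mol above the minimum at the reactant end of the path, with C2-C5 at 1.66 Å (bond order 0.86), C6-C2 at 2.01 Å (0.22), C5-N7 at 1.99 Å (0.19). The point at 74% of that stretch is not the path's end: its energy stands 70.2 kcal/mol above the minimum at the product end of the path. The step has a reaction energy of 3.8 kcal/mol in electronic energy between the minima at the two ends of the path at B3LYP-D3(BJ)/def2-SVP in the gas phase.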